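`[Au+:1]<-1(<-[C:2](#[C:4]1c1c(c(-c2oc3c(cccn3)[n:6]2)ccc1)[NH2:3])C)<-[P:7](c1ccccc1)(c1ccccc1)c1ccccc1`

On both sides of this step Au1 stays bonded to P7, C2 keeps its methyl group, and the oxazolopyridine stays attached to the benzene ring that carries the amine N3. The gold alkyne cation turns into a gold-bearing indole-type cation: `[Au+:1]<-1(<-[C:2](#[C:4]1c1c(c(-c2oc3c(cccn3)[n:6]2)ccc1)[NH2:3])C)<-[P:7](c1ccccc1)(c1ccccc1)c1ccccc1>>[Au:1]([C:4]1c2c([NH2+:3][C:2]=1C)c(ccc2)-c1oc2c(cccn2)[n:6]1)<-[P:7](c1ccccc1)(c1ccccc1)c1ccccc1`. Arrows in the drawing mark atoms through which ligands lend electrons to the metal, and arrows from neighbouring carbons stand together for one side-on hold. The ligands of Au1 at the start include triphenylphosphine. The alkyne C2-C4 is the other partner on Au1, held through both of its carbons. The step is the closure of a five-membered ring by a neighbouring heteroatom on a gold-bound alkyne. As the drawing has it, C2-N3 forms, and Au1-C2 breaks. Behind both energies and geometries stands the neural network potential OrbMol v2. The whole is a cation with one charge, taken without a counterion. The earlier and later steps of the cycle were not computed. N6 is the ring nitrogen of the oxazolopyridine, and H3 is one of the hydrogens on N3.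

The forecaster saw the structures, the type of step, the method and a remark on the start, and no number. The forecaster took the gold cation, carrying a strong phosphine donor, for a fairly soft activator that still left the side-on alkyne clearly electrophilic. It reasoned that as N3 attacked, the metal had to slip toward C4 and end as a sigma-bound vinyl gold, with Au1-C2 stretching well past its opening value. It judged N3 a weak nucleophile, its lone pair being conjugated with the arene, and it saw the endo closure as strained, since the nitrogen had to turn that pair into the ring plane while the alkyne bent; together these pointed to a moderate barrier. It took N6 as the acceptor of a weak hydrogen bond that cost a little at the start but strengthened greatly as N3 gained positive charge, easing both the saddle point and the product. The product, it reasoned, gained a carbon-nitrogen sigma bond and an aromatic-type ring (a mistake, as N3 has no lone pair left to make the new ring aromatic) yet carried a localised ammonium-like charge that disturbed the indole conjugation, leaving the step only modestly downhill. It pictured the saddle point as somewhat early to central.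

How much energy does the step take, and how much does it give back? OrbMol v2 approximates ωB97M-V/def2-TZVPD; a small network trained at this level on like steps corrected the electronic energies. The electronic energies hold no zero-point energy. The zero is the starting form, in gas-phase electronic energy. The step passes over a 13.8 kcal/mol barrier. A single starting conformer stands behind the barrier. Counted from the start, the final form is 10.8 kcal/mol lower. The finish then faces 24.6 kcal/mol for the reverse step.

Which distances and angles carry the change? At the top C2-N3 is 2.28 Å, at the finish 1.51 Å. At the outset Au1-C2 is 2.29 Å, at the top 2.73 Å, at the finish 3.06 Å. At the outset Au1-C4 is 2.26 Å, at the top 2.11 Å, at the finish 2.07 Å. C4-C2 goes from 1.23 Å through 1.26 Å at the top to 1.34 Å. At the outset the angle Au1-C4-C2 is 75°, at the top 106°, at the finish 127°. The angle P7-Au1-C4 is 175° at the top and 179° at the finish. Au1-P7 is 2.30 Å at the outset, 2.30 Å at the top and 2.32 Å at the finish. At the top H3···N6 reads 2.0 Å; it is 1.9 Å at the outset and 2.5 Å at the finish. Going by this distance, the guess that the hydrogen bond to N6 would strengthen did not hold.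

How far off was the forecast? The forecast of 13.0 kcal/mol for the barrier came out 0.8 kcal/mol too low. On end minus start the forecaster said -7.0 kcal/mol, which is 3.8 kcal/mol too high. The guess for C2-N3 at the saddle, 2.05 Å, turned out 0.23 Å too short. The guess for Au1-C2 at the transition state, 2.62 Å, came out 0.11 Å too short.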